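How high is the barrier of the step below, and on which choices does the quoted number depend? In the sulfide `CC(C)(C#N)[S:8]C`, S8 carries a methyl group and a carbon that bears two methyl groups and a cyano group. In the peracid `C1CC1[C:7](=[O:3])[O:4][OH:6]`, C7 carries a cyclopropyl ring, the carbonyl oxygen O3 and the peroxide oxygen O4; O4 is joined to O6, and O6 bears H6. The step is drawn as `CC(C)(C#N)[S:8]C.C1CC1[C:7](=[O:3])[O:4][OH:6]>>CC(C)(C#N)[S@:8](C)=[O:6].C1CC1[C:7]([OH:3])=[O:4]`. Two bonds form, S8-O6 and H6-O3, and two break, O6-H6 and O6-O4. As drawn, O4-C7 rises to a double bond and C7-O3 drops to a single bond.

As drawn, from left to right, this step is an oxidation of a sulfide or thiophene at sulfur by a peracid. The barrier is computed for the neutral sulfide and the neutral peracid in the gas phase, so it gives no rate, and this step alone does not show how a sulfide compares with its sulfoxide.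

The forecaster reasoned that the cyano group would pull electron density away from sulfur and lower its nucleophilicity. The cyclopropyl ring on C7 should be mildly electron releasing and should leave O6 slightly less electrophilic. Both effects should raise the barrier a little. The forecaster thought the step intrinsically easy, since a weak peroxide bond would be exchanged for a strong sulfur-oxygen bond and no charge would need to develop. It reasoned that this exchange and a normal carboxylic acid hydroxyl would carry the step downhill.

For the numbers, here the level is ωB97M-V/def2-TZVP//B3LYP-D3(BJ)/def2-SVP in the gas phase, energies are told in electronic energy and a barrier is measured from the separated molecules, save where something else is named. The calculation gives a barrier of 16.4 kcal/mol at ωB97M-V/def2-TZVP//B3LYP-D3(BJ)/def2-SVP in the gas phase, in electronic energy, above the separated molecules. On the height of this climb, the blind forecast of 14.0 kcal/mol for the barrier in electronic energy above the separated molecules at ωB97M-V/def2-TZVP//B3LYP-D3(BJ)/def2-SVP in the gas phase proved 2.4 kcal/mol too low.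

The two partners also meet in a complex at the reactant end of the path, and that minimum is a second starting point for the same saddle point, with a barrier of 22.1 kcal/mol at ωB97M-V/def2-TZVP//B3LYP-D3(BJ)/def2-SVP in the gas phase, in electronic energy, above the complex of the two partners. The level used for the geometries offers its own measure of the distance between the two zeros. Counted from the complex of the two partners the barrier in electronic energy at B3LYP-D3(BJ)/def2-SVP in the gas phase is 10.5 kcal/mol higher than counted from the separated molecules. Keep basis-set superposition in mind: with a double-zeta basis, partners that sit close use each other's basis functions, so the complex and the saddle point both come out a few kcal/mol too low relative to the separated molecules.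

The next choice is the level of theory, with the structures held fixed. One set of structures, the saddle point and the minima on both sides as optimised at B3LYP-D3(BJ)/def2-SVP, gives a barrier in electronic energy above the separated molecules in the gas phase of 3.9 kcal/mol at B3LYP-D3(BJ)/def2-SVP, 4.5 kcal/mol at B3LYP-D3(BJ)/6-31G(d), 14.7 kcal/mol at ωB97X-D/def2-SVP and 16.4 kcal/mol at ωB97M-V/def2-TZVP. For a change of basis set alone, going from B3LYP-D3(BJ)/def2-SVP to B3LYP-D3(BJ)/6-31G(d)//B3LYP-D3(BJ)/def2-SVP, in electronic energy in the gas phase, moves the barrier, counted from the separated molecules, by 0.6 kcal/mol: the two values count as about the same. For a change of functional on the same basis set, going from B3LYP-D3(BJ)/def2-SVP to ωB97X-D/def2-SVP//B3LYP-D3(BJ)/def2-SVP, in electronic energy in the gas phase, raises the barrier, counted from the separated molecules, by 10.8 kcal/mol.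

The last thing to vary is the medium, with two continuum models for each of two solvents. At B3LYP-D3(BJ)/def2-SVP, in electronic energy, a conductor-like polarizable continuum model of acetonitrile in place of the gas phase moves the barrier, counted from the separated molecules, by 0.4 kcal/mol: the two values count as about the same. The second model of that solvent gives a shift of its own: at B3LYP-D3(BJ)/def2-SVP, in electronic energy, the SMD (solvation model based on density) continuum model of acetonitrile in place of the gas phase raises the barrier, counted from the separated molecules, by 1.2 kcal/mol. Turning to the other solvent, at B3LYP-D3(BJ)/def2-SVP, in electronic energy, a conductor-like polarizable continuum model of toluene in place of the gas phase moves the barrier, counted from the separated molecules, by 0.1 kcal/mol: the two values count as about the same. Its second model completes the set: at B3LYP-D3(BJ)/def2-SVP, in electronic energy, the SMD (solvation model based on density) continuum model of toluene in place of the gas phase raises the barrier, counted from the separated molecules, by 1.3 kcal/mol.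

It remains to say where the step leads. The path shows a reaction energy of -49.0 kcal/mol at ωB97M-V/def2-TZVP//B3LYP-D3(BJ)/def2-SVP in the gas phase, in electronic energy, between the minima at the two ends of the path. The same path also shows a reaction energy of -39.0 kcal/mol at B3LYP-D3(BJ)/def2-SVP in the gas phase, in electronic energy, between the minima at the two ends of the path. The two sides show a reaction energy of -43.8 kcal/mol at ωB97M-V/def2-TZVP//B3LYP-D3(BJ)/def2-SVP in the gas phase, in electronic energy, between the separate, relaxed molecules of the two sides. The blind forecast of -52.0 kcal/mol for the reaction energy in electronic energy between the separate, relaxed molecules of the two sides at ωB97M-V/def2-TZVP//B3LYP-D3(BJ)/def2-SVP in the gas phase proved 8.2 kcal/mol too low.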